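What stays the same in both reactions is the ring of five atoms, `CCO[C:5]1=[C:6](F)[C:8](=[O:4])[C:1](=[O:3])[O:9]1` in one case and `Fc1ccc([C:5]2=[C:6](F)[C:8](=[O:4])[C:1](=[O:3])[O:9]2)cc1` in the other: O9 in the ring, fluorine on C6, and two neighbouring carbonyl groups at C8 and C1. Anyone who draws the arrows reads the same step in both, here for the ethoxy member: `CCO[C:5]1=[C:6](F)[C:8](=[O:4])[C:1](=[O:3])[O:9]1>>CCO[C:5]([C:6](F)=[C:8]=[O:4])=[O:9].[C-:1]#[O+:3]`. O9-C1 breaks and C1-C8 breaks, and C1 leaves with O3 as carbon monoxide. The ring opens into a chain: O9-C5 rises to a double bond, C6-C5 drops to a single bond, and C8-C6 rises to a double bond, while C1-O3 rises to a triple bond in the carbon monoxide.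

The one thing changed is the group on C5: ethoxy in one member, 4-fluorophenyl in the other. C5 is in neither breaking bond. It stands next to O9, one end of a breaking bond. Three questions come with that swap. How high is the barrier in each member? How far has each breaking bond come at the transition state? Where does the step end?

Here the level is ωB97M-V/def2-TZVP//B3LYP-D3(BJ)/def2-SVP in the gas phase, energies are told in electronic energy and a barrier is measured from the reactant at its lowest located minimum, save where something else is named. For the barrier, going from the 4-fluorophenyl member to the ethoxy member lowers the barrier in electronic energy above the reactant at its lowest located minimum at ωB97M-V/def2-TZVP//B3LYP-D3(BJ)/def2-SVP in the gas phase by 13.0 kcal/mol, from 33.2 kcal/mol to 20.2 kcal/mol.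

Now to the transition states themselves. Bond orders are Wiberg bond orders in the IAO basis, at B3LYP-D3(BJ)/def2-SVP. The group stands next to O9. The bond to look at next is O9-C1, the one that starts at that oxygen. How far has it come in each member? The share of its change in bond order that O9-C1 has made at the transition state of the 4-fluorophenyl member, 85%, and that at the transition state of the ethoxy member, 83%, are about the same. Then comes C1-C8, the other bond that C1 has to give up. How far has that one come? The share of its change in bond order that C1-C8 has made at the transition state of the 4-fluorophenyl member, 73%, is larger than that at the transition state of the ethoxy member, 59%. Within the ethoxy member, the two bonds can be set against each other: at the transition state of the ethoxy member, O9-C1 is further along than C1-C8. Taking both breaking bonds in each member, the mean share of their change in bond order that the two breaking bonds have made at the transition state of the ethoxy member, 71%, is smaller than that at the transition state of the 4-fluorophenyl member, 79%. How evenly do they change? The synchronicity at the transition state of the ethoxy member, 0.83, is smaller than that at the transition state of the 4-fluorophenyl member, 0.92. As for the place on the path, the transition state is late in both members.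

Where does the step end? Carbon monoxide leaves in both reactions, and the open chain keeps the group on C5. The reaction energy in electronic energy between the separate, relaxed molecules of the two sides at ωB97M-V/def2-TZVP//B3LYP-D3(BJ)/def2-SVP in the gas phase for the 4-fluorophenyl member, 23.2 kcal/mol, is higher than that for the ethoxy member, 9.0 kcal/mol. There is one more pair of barriers to read beside the opening pair: the barrier in electronic energy above the reactant at its lowest located minimum at B3LYP-D3(BJ)/def2-SVP in the gas phase for the ethoxy member, 21.7 kcal/mol, is lower than that for the 4-fluorophenyl member, 35.9 kcal/mol.

Does the share of its change that C1-C8 has made go along with the barrier?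

In this pair the lower barrier in electronic energy above the reactant at its lowest located minimum at ωB97M-V/def2-TZVP//B3LYP-D3(BJ)/def2-SVP in the gas phase goes with the smaller share of its change in bond order that C1-C8 has made at the transition state.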